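`N#CC[n:2]1[n:9][c:7](-c2ccccc2)[o:1][c:8]1=O`

A cyanomethyl group sits on N2 and a phenyl ring on C7 in the step as drawn, `N#CC[n:2]1[n:9][c:7](-c2ccccc2)[o:1][c:8]1=O>>N#CC[N-:2][N+:9]#[C:7]c1ccccc1.O=[C:8]=[O:1]`. The step drawn here, read from left to right, is a loss of carbon dioxide from a 1,3,4-oxadiazol-2(3H)-one to a nitrile imine.

The starting molecule `N#CC[n:2]1[n:9][c:7](-c2ccccc2)[o:1][c:8]1=O` is a ring of five atoms, which run N2, N9, C7, O1, C8 and back to N2. N2 carries the methylene end of the cyanomethyl group, and the cyano group stands one carbon further out, attached to no ring atom directly. N9 has no substituent and is bonded to N2 and C7 alone. C7 holds the phenyl ring and stands between N9 and O1. C8 stands between O1 and N2 and carries a carbonyl oxygen outside the ring. The ring oxygen O1 is therefore bonded to two carbons, C7 and C8, and C8 is bonded to one ring oxygen, one ring nitrogen and the carbonyl oxygen.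

Two ring bonds break in this step: C7-O1 breaks and N2-C8 breaks. One fragment holds C8, O1 and the carbonyl oxygen. In it, C8-O1 rises to a double bond, giving carbon dioxide, `O=C=O`. The other fragment, `N#CC[N-:2][N+:9]#[C:7]c1ccccc1`, is an open chain in which N2 and N9 stay bonded to one another. C7-N9 rises to a triple bond. N9 now bears a formal positive charge, and N2 bears a formal negative charge alongside the cyanomethyl group. The phenyl ring stays on C7, and the cyano group is the same on both sides of the arrow.

Electronic energies in the gas phase, barriers from the reactant at its lowest located minimum; both levels on geometries from B3LYP-D3(BJ)/def2-SVP. At B3LYP-D3(BJ)/def2-SVP this step's barrier is 51.8 kcal/mol, at ωB97M-V/def2-TZVP 56.8 kcal/mol: a move by +5.0 kcal/mol. The class's own record, 82 steps computed alike: a median move of +5.6 kcal/mol, eight of ten from +5.0 kcal/mol to +6.7 kcal/mol: this step lies at the lower edge of that span. What to allow for on a next step of this class computed alike: 1.1 kcal/mol around the barrier at B3LYP-D3(BJ)/def2-SVP with the class's median added, as in eight of ten or more of these steps. For this step too the sum came within the allowance: 57.4 kcal/mol, 0.6 kcal/mol from its barrier at ωB97M-V/def2-TZVP; taken as it is, the barrier at B3LYP-D3(BJ)/def2-SVP misses that at ωB97M-V/def2-TZVP by 5.0 kcal/mol; this step is one of the 82 steps counted.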